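What barrier, what forming-bond lengths and what kind of transition state belong to the step `C=C/[CH:3]=[N+:5](\C)[CH2-:1].COC[CH:8]=[CH2:7]>>C=C[C@@H:3]1[N:5](C)[CH2:1][C@@H:8](COC)[CH2:7]1`?

At first sight the forecaster judged the molecule with the charged nitrogen to be a strong nucleophile. The step drawn here, read from left to right, is a 1,3-dipolar cycloaddition of an azomethine ylide to an alkene. Partner A is `C=C/[CH:3]=[N+:5](/[CH2-:1])C`, which bears C1, C3 and N5, and partner B is `[CH2:7]=[CH:8]COC`, which bears C7 and C8.

In partner A, N5 carries a methyl group and links C3, which bears a vinyl group, to the bare methylene end C1. As drawn, C3 and N5 share a double bond, N5 has a formal positive charge and C1 a formal negative charge. In partner B, C7 is the terminal carbon of the double bond and C8 carries the methoxymethyl group. The drawing shows C3-C7 and C1-C8 as the new bonds, so a five-membered ring closes through N5. C3-N5 drops to a single bond, and C7-C8 drops to a single bond. The vinyl group stays on C3 and the methoxymethyl group stays on C8.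

The forecaster reasoned that the vinyl group on C3 would temper the reactivity of partner A only slightly. It reasoned that partner B would be essentially unactivated, since a saturated carbon should insulate the ether arm from the double bond. The forecaster expected such a pairing to need energy mainly for bending partner A, and it judged that this bending would govern the barrier above the complex.

For the lengths, the forecaster argued from substitution. C3-C7 would join the substituted end of partner A to the unsubstituted end of partner B. C1-C8 would join the bare end of partner A to the carbon with the ether arm. The forecaster expected C3-C7 to be the less encumbered contact and the shorter partial bond, and it expected C1-C8 to be the longer one.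

The forecaster reasoned that two new sigma bonds from a reactive partner A would make the step strongly exothermic. It concluded that the transition state should be early, with both forming bonds still long.

Take the geometry of the transition state. The optimised structure has a C3-C7 distance of 2.49 Å at the transition state. The forecast of 2.22 Å for C3-C7 proved 0.27 Å too short. The other forming bond shows a C1-C8 distance of 2.39 Å. The forecast of 2.35 Å for C1-C8 proved 0.04 Å too short, which counts as a hit. Set side by side, C1-C8 at the transition state, 2.39 Å, is shorter than C3-C7, 2.49 Å. The forecaster's guess that C3-C7 would be the shorter of the two did not hold. For scale, the product ring has a C3-C7 distance of 1.56 Å at the product end of the path and a C1-C8 distance of 1.56 Å.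

Next comes the bonding at that same point. By bond order is meant the Wiberg bond order in the IAO basis, by charge the IAO charge, at B3LYP-D3(BJ)/def2-SVP. The two new contacts carry a bond order of 0.23 for C3-C7 at the transition state and a bond order of 0.27 for C1-C8. The bonds already present in the reacting frame stand at a bond order of 1.27 for C3-N5, a bond order of 1.32 for N5-C1 and a bond order of 1.65 for C7-C8.

How far have the new bonds travelled from the partners to the product? C3-C7 has made 20% of its change in bond order at the transition state, and C1-C8 has made 24% of its change in bond order. The two forming bonds have made 22% of their change in bond order on average. The blind forecast that the transition state would be early holds: this is an early transition state. As to the balance between the two contacts, at the transition state, C1-C8 and C3-C7 are about equally far along, with a synchronicity of 0.91 at the transition state. The path has a single stage.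

What of the charges on the four reacting carbons? Partner A holds -0.16 e on C3 at the reactant end of the path and -0.33 e on C1. Partner A then holds -0.11 e on C3 at the transition state and -0.27 e on C1. Partner B holds -0.28 e on C7 at the reactant end of the path and -0.15 e on C8. Partner B then holds -0.32 e on C7 at the transition state and -0.17 e on C8.

The energies come last, beginning with the price of reaching the geometry of the transition state. Here the level is ωB97M-V/def2-TZVP//B3LYP-D3(BJ)/def2-SVP in the gas phase, energies are told in electronic energy and a barrier is measured from the complex of the two partners, save where something else is named. The electronic distortion energy of partner A at B3LYP-D3(BJ)/def2-SVP in the gas phase, 6.3 kcal/mol, is larger than that of partner B, 4.8 kcal/mol. Set against these costs stands an electronic interaction energy of -13.8 kcal/mol between the two distorted partners at the transition state at B3LYP-D3(BJ)/def2-SVP in the gas phase. Across the whole step the calculation gives a reaction energy of -59.6 kcal/mol at ωB97M-V/def2-TZVP//B3LYP-D3(BJ)/def2-SVP in the gas phase, in electronic energy, between the minima at the two ends of the path. The climb to the transition state comes out as a barrier of 3.4 kcal/mol at ωB97M-V/def2-TZVP//B3LYP-D3(BJ)/def2-SVP in the gas phase, in electronic energy, above the complex of the two partners. The blind forecast of 12.0 kcal/mol for the barrier in electronic energy above the complex of the two partners at ωB97M-V/def2-TZVP//B3LYP-D3(BJ)/def2-SVP in the gas phase proved 8.6 kcal/mol too high.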